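The step is drawn as `Cc1cc(N)c(N(C[CH:4]=[CH2:2])C(=O)c2ccc(CN3CCC/C(=C\c4ccc(Cl)cc4)C3=O)cc2)[c:8]c1>>Cc1cc(N)c2[c:8](c1)[CH2:2][CH:4]CN2C(=O)c1ccc(CN2CCC/C(=C\c3ccc(Cl)cc3)C2=O)cc1`. C8 is a ring carbon with an open valence and no hydrogen. Its neighbour in the ring carries the amide nitrogen, and the next ring carbon along carries the amino group. The amide nitrogen also bears a carbonyl group and an allyl group, in which the inner carbon C4 is double-bonded to the terminal methylene carbon C2.

The reaction is a six-membered ring closure by an aryl radical on an allyl group.

Which bonds have to change? C2-C8 forms, and C2-C4 becomes single. No drawn bond breaks. In the product, the open valence stands on C4, and C8 has become a ring carbon bonded to C2.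

How far apart do C2 and C8 stand at the transition state, and how much of the double bond between C2 and C4 remains there? For the new bond, the calculation shows C2-C8 at 2.33 Å at the saddle point and a C2-C8 distance of 1.51 Å at the path's end. The neighbouring bond shows a C2-C4 separation of 1.32 Å at the reactant end, a C2-C4 distance of 1.34 Å in the transition structure and a C2-C4 distance of 1.49 Å at the path's product end.

What does this step cost, and where does it finish? For the energies, gas-phase free energy (298 K, 1 atm, low modes treated after Grimme) is meant, counted from the minimum on the reactant side. OrbMol v2 (a neural network potential) supplied coordinates and energies. The climb to this transition state comes out as a barrier of 5.4 kcal/mol. The step closes with a reaction energy of -37.9 kcal/mol between the two end minima. The barrier belongs to one starting conformer. The potential approximates ωB97M-V/def2-TZVPD.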